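`C[C:6]1=[CH:1][C:9]2(C(N)=O)[NH:2][N:4]12`

I start from the bonds. C9-N4 breaks. That is the one bond the drawing takes away, and no new bond is drawn between atoms that were apart. The rest is a reshuffling of bond orders around the ring atoms C6, C1, C9, N2 and N4.

Let me look at the reactant, `C[C:6]1=[CH:1][C:9]2(C(N)=O)[NH:2][N:4]12`. C9 carries the amide group and is bonded to C1, N2 and N4. N2 and N4 are bonded to each other, so C9, N2 and N4 make a three-membered ring. N4 is also bonded to C6, which bears the methyl group. C6, C1, C9 and N4 make a four-membered ring. The two rings share the C9-N4 edge. Remove that shared edge and one ring of five atoms remains: C6, C1, C9, N2, N4. That is the product, `C[c:6]1[cH:1][c:9](C(N)=O)[nH:2][n:4]1`, with the hydrogen still on N2.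

The whole step as drawn is `C[C:6]1=[CH:1][C:9]2(C(N)=O)[NH:2][N:4]12>>C[c:6]1[cH:1][c:9](C(N)=O)[nH:2][n:4]1`. The saddle point and the minima on both sides were optimised at B3LYP-D3(BJ)/def2-SVP.

Now the questions. How high is the barrier for opening that shared edge? How far does the number differ when other levels are applied to the same structures? What does the dispersion term do here?

I need a convention before any energy: what follows is electronic energy at B3LYP-D3(BJ)/def2-SVP in the gas phase wherever nothing else is named, with each barrier counted from the minimum at the reactant end of the path.

Shifts come before barriers. I take the dispersion term as the opening item: at B3LYP-D3(BJ)/def2-SVP, in electronic energy, the D3(BJ) dispersion term moves the barrier, counted from the minimum at the reactant end of the path, by 0.3 kcal/mol, which counts as about the same.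

Next level in line. In the calculation, going from B3LYP-D3(BJ)/def2-SVP to M06-2X/def2-TZVP//B3LYP-D3(BJ)/def2-SVP, in electronic energy in the gas phase, raises the barrier, counted from the minimum at the reactant end of the path, by 5.4 kcal/mol.

Then the remaining level. Here, going from B3LYP-D3(BJ)/def2-SVP to ωB97M-V/def2-TZVP//B3LYP-D3(BJ)/def2-SVP, in electronic energy in the gas phase, raises the barrier, counted from the minimum at the reactant end of the path, by 3.1 kcal/mol.

Now the barriers themselves, in the same order of levels. For this ring opening, keeping the structures of the saddle point and of the minima on both sides as B3LYP-D3(BJ)/def2-SVP gave them, the barrier in electronic energy above the minimum at the reactant end of the path in the gas phase is 23.8 kcal/mol at B3LYP-D3(BJ)/def2-SVP, 24.1 kcal/mol at B3LYP/def2-SVP, 29.2 kcal/mol at M06-2X/def2-TZVP and 26.9 kcal/mol at ωB97M-V/def2-TZVP.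

What is left is the energy between the two ends of the path. At the geometry's own level the computed result is a reaction energy of -87.5 kcal/mol in electronic energy between the minima at the two ends of the path at B3LYP-D3(BJ)/def2-SVP in the gas phase. With the dispersion term left out I get a reaction energy of -87.2 kcal/mol in electronic energy between the minima at the two ends of the path at B3LYP/def2-SVP//B3LYP-D3(BJ)/def2-SVP in the gas phase. The next single points yield a reaction energy of -80.3 kcal/mol in electronic energy between the minima at the two ends of the path at M06-2X/def2-TZVP//B3LYP-D3(BJ)/def2-SVP in the gas phase. The remaining level returns a reaction energy of -79.9 kcal/mol in electronic energy between the minima at the two ends of the path at ωB97M-V/def2-TZVP//B3LYP-D3(BJ)/def2-SVP in the gas phase.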